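I start from the drawing: `CO[C:8](=[CH2:3])[N-:5][N+:7]#[C:6]c1ccc(C)cc1>>CO[C:8]1=[N:5][N:7]=[C:6](c2ccc(C)cc2)[CH2:3]1`. C6-C3 has to form, and that is the one new bond. Nothing breaks outright. C8-C3 drops to a single bond. N5-C8 rises to a double bond. C6-N7 is drawn triple on the left and double on the right.

The step drawn here, read from left to right, is a 1,5-electrocyclisation of an N-vinyl nitrile imine.

Now the neighbours. C6 carries the aryl ring with its methyl group. C8 carries the methoxy group. C3 is a methylene end. N5 bears the formal negative charge and N7 the formal positive one. The product is a five-membered ring.

I have my questions. How far apart are the two carbons at the saddle point? How much of the new bond exists there? Has charge moved between those carbons? How high is the climb, and where does it end?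

Distance comes first for me. The calculation has C6-C3 measuring 2.49 Å at the transition state, set against C6-C3 measuring 1.51 Å at the product end of the path.

Next I need a scale for the bonds: the bond orders are of Wiberg's kind, in the IAO basis and the charges are IAO charges, at B3LYP-D3(BJ)/def2-SVP. C6-C3 stands at 24% of its change in bond order at the transition state, with a bond order of 0.29 for C6-C3. Elsewhere in the chain I find a bond order of 1.25 for N5-C8, a bond order of 2.01 for C6-N7 and a bond order of 1.49 for C8-C3. This is an early transition state. Along the path the bonds change in one stage.

Now the charge question. The methylene end shows a charge of -0.45 e on C3 at the reactant end of the path, then a charge of -0.43 e on C3 at the transition state. Its partner shows a charge of 0.06 e on C6 at the reactant end of the path, then a charge of 0.05 e on C6 at the transition state.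

That leaves the energy. Unless something else is named, barriers are counted from the minimum at the reactant end of the path and given in free energy (low modes after Grimme, 1 atm), in the gas phase, at ωB97M-V/def2-TZVP//B3LYP-D3(BJ)/def2-SVP. The climb comes out as an 11.5 kcal/mol barrier at ωB97M-V/def2-TZVP//B3LYP-D3(BJ)/def2-SVP in the gas phase, in free energy (low modes after Grimme, 1 atm), above the minimum at the reactant end of the path. The path ends with a -52.9 kcal/mol reaction energy at ωB97M-V/def2-TZVP//B3LYP-D3(BJ)/def2-SVP in the gas phase, in free energy (low modes after Grimme, 1 atm), between the minima at the two ends of the path.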